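Before trusting any barrier, ask what has to happen to the atoms. In `Fc1cc(F)cc([C@@H:2]([O:5][CH:3]=[CH2:1])[CH:6]=[CH2:8])c1` one bond must be made, C1-C8, the new bond between the two methylene ends. One bond, O5-C2, breaks, and with it the ether oxygen leaves the carbon that carries the difluorophenyl ring. The other four bonds of the chain change their order. C3-O5 rises to a double bond and becomes the aldehyde group. C2-C6 rises to a double bond next to the aryl ring. C1-C3 drops to a single bond. C6-C8 drops to a single bond. The outcome is `Fc1cc(F)cc(/[CH:2]=[CH:6]/[CH2:8][CH2:1][CH:3]=[O:5])c1`.

What shape do the reacting atoms take where the energy peaks? At the saddle point they form a ring of six atoms, in a chair. That saddle point and the minima on both sides were optimised at B3LYP-D3(BJ)/def2-SVP, in the gas phase. Every other level here is a single point on those structures.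

What has to be fixed before a barrier means anything? The convention: barriers are counted from the reactant at its lowest located minimum; unless something else is named they are given in electronic energy, in the gas phase, at B3LYP-D3(BJ)/def2-SVP.

How high is the climb to the saddle point? The calculation gives a barrier in electronic energy above the reactant at its lowest located minimum at B3LYP-D3(BJ)/def2-SVP in the gas phase that comes to 24.6 kcal/mol. What do the single points say, one after another? They yield a barrier in electronic energy above the reactant at its lowest located minimum at PBE0-D3(BJ)/def2-SVP//B3LYP-D3(BJ)/def2-SVP in the gas phase that comes to 28.0 kcal/mol. Then one finds a barrier in electronic energy above the reactant at its lowest located minimum at M06-2X/6-31G(d)//B3LYP-D3(BJ)/def2-SVP in the gas phase that comes to 32.2 kcal/mol. Next the answer is a barrier in electronic energy above the reactant at its lowest located minimum at M06-2X/6-311+G(d,p)//B3LYP-D3(BJ)/def2-SVP in the gas phase that comes to 31.6 kcal/mol. The list of barriers ends with a barrier in electronic energy above the reactant at its lowest located minimum at ωB97M-V/def2-TZVP//B3LYP-D3(BJ)/def2-SVP in the gas phase that comes to 31.1 kcal/mol.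

And what does the step release or cost? The optimised structures have a reaction energy in electronic energy between the separate, relaxed molecules of the two sides at B3LYP-D3(BJ)/def2-SVP in the gas phase that comes to -22.0 kcal/mol. Next stands a reaction energy in electronic energy between the separate, relaxed molecules of the two sides at PBE0-D3(BJ)/def2-SVP//B3LYP-D3(BJ)/def2-SVP in the gas phase that comes to -23.2 kcal/mol. Then come a reaction energy in electronic energy between the separate, relaxed molecules of the two sides at M06-2X/6-31G(d)//B3LYP-D3(BJ)/def2-SVP in the gas phase that comes to -20.2 kcal/mol and a reaction energy in electronic energy between the separate, relaxed molecules of the two sides at M06-2X/6-311+G(d,p)//B3LYP-D3(BJ)/def2-SVP in the gas phase that comes to -19.1 kcal/mol. The list closes with a reaction energy in electronic energy between the separate, relaxed molecules of the two sides at ωB97M-V/def2-TZVP//B3LYP-D3(BJ)/def2-SVP in the gas phase that comes to -19.9 kcal/mol.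

How far does each barrier stand from that of the geometry's own level? Taken in the same order, going from B3LYP-D3(BJ)/def2-SVP to PBE0-D3(BJ)/def2-SVP//B3LYP-D3(BJ)/def2-SVP, in electronic energy in the gas phase, raises the barrier, counted from the reactant at its lowest located minimum, by 3.4 kcal/mol. Going from B3LYP-D3(BJ)/def2-SVP to M06-2X/6-31G(d)//B3LYP-D3(BJ)/def2-SVP, in electronic energy in the gas phase, raises the barrier, counted from the reactant at its lowest located minimum, by 7.6 kcal/mol. Going from B3LYP-D3(BJ)/def2-SVP to M06-2X/6-311+G(d,p)//B3LYP-D3(BJ)/def2-SVP, in electronic energy in the gas phase, raises the barrier, counted from the reactant at its lowest located minimum, by 7.0 kcal/mol. Going from B3LYP-D3(BJ)/def2-SVP to ωB97M-V/def2-TZVP//B3LYP-D3(BJ)/def2-SVP, in electronic energy in the gas phase, raises the barrier, counted from the reactant at its lowest located minimum, by 6.5 kcal/mol.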